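I start with what is drawn: `O=[S@@:9]1[CH2:5][C:3](c2ncco2)=[CH:7][CH2:8][O:6]1`. It is a ring of six atoms: S9, C5, C3, C7, C8 and O6. S9 carries a second oxygen outside the ring and is bonded to the methylene C5 and to O6. O6 sits on the methylene C8. C3 bears the oxazole ring, joined through the carbon between its nitrogen and its oxygen. C3 and C7 share the ring's double bond. C5 stands between C3 and S9, and the oxazole ring sits right next to that reacting carbon.

Now the change: `O=[S@@:9]1[CH2:5][C:3](c2ncco2)=[CH:7][CH2:8][O:6]1>>O=[S:9]=[O:6].c1coc([C:3](=[CH2:5])[CH:7]=[CH2:8])n1`. C5-S9 breaks. C8-O6 breaks. The ring falls apart into sulfur dioxide, `O=[S:9]=[O:6]`, and a diene, `[CH2:8]=[CH:7][C:3](=[CH2:5])c1ncco1`. C3-C7 drops to a single bond. C5-C3 rises to a double bond, and so does C7-C8. O6-S9 rises to a double bond.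

Where is the fork? The bonds are the same on both paths. The name differs: one path is exo, from `O=[S@@:9]1[CH2:5][C:3](c2ncco2)=[CH:7][CH2:8][O:6]1`, and the other is endo, from `O=[S@:9]1[CH2:5][C:3](c2ncco2)=[CH:7][CH2:8][O:6]1`. The two drawings are mirror images, but the sense drawn at S9 is arbitrary: either enantiomer can take either path. On each path the reacting atoms form a ring of six atoms at the transition state.

Before any number, I take the forecaster's reasoning. The forecaster reasoned that the oxazole ring would help the growing diene about equally on both paths. It reasoned that the oxygen on S9 should tell the two apart. The forecaster pictured that oxygen over the diene fragment in the endo arrangement, with a favourable contact to the released pi system. In the exo arrangement the sulfur lone pair would be forced toward the diene, and that contact would be repulsive. The forecaster assumed that the reactant conformers would differ slightly in energy. The forecaster expected that the endo path would have the lower barrier, and it guessed a size for the gap.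

Now the energies: energies are given in electronic energy at ωB97M-V/def2-TZVP//B3LYP-D3(BJ)/def2-SVP in the gas phase, unless something else is named, and a barrier is counted from the reactant at its lowest located minimum. On the two barriers, the blind forecast that the endo path would have the lower barrier holds: the barrier in electronic energy above the reactant at its lowest located minimum at ωB97M-V/def2-TZVP//B3LYP-D3(BJ)/def2-SVP in the gas phase on the endo path, 26.1 kcal/mol, is lower than that on the exo path, 27.3 kcal/mol. The blind forecast of 1.5 kcal/mol for the gap by which the endo path would lie below the other, both barriers taken in electronic energy above the reactant at its lowest located minimum at ωB97M-V/def2-TZVP//B3LYP-D3(BJ)/def2-SVP in the gas phase, came out 0.3 kcal/mol too large, which counts as a hit.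

Back at the fork, the endo path is favoured over the exo path, of the paths computed. In the calculation, the barrier in electronic energy above the reactant at its lowest located minimum at ωB97M-V/def2-TZVP//B3LYP-D3(BJ)/def2-SVP in the gas phase of the endo path lies 1.2 kcal/mol below that of the exo path.

I write that down and move on. What do the two transition states look like? The exo saddle point shows 2.26 Å for C5-S9 and 2.02 Å for C8-O6 at the exo transition state. The endo saddle point shows 2.21 Å for C5-S9 and 2.00 Å for C8-O6 at the endo transition state. Side by side, C5-S9 at the exo transition state, 2.26 Å, is longer than that bond at the endo transition state, 2.21 Å.

How far have the bonds come? I fix the measure: the bond orders are of Wiberg's kind, in the IAO basis, at B3LYP-D3(BJ)/def2-SVP. The two paths are about the same in the C8-O6 distance, the share of its change in bond order that C5-S9 has made and the share of its change in bond order that C8-O6 has made, all at the transition state. Along the path, the transition state is central in both paths.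

Now the other end of the path, the separate sulfur dioxide and diene. The reaction energy in electronic energy between the separate, relaxed molecules of the two sides at ωB97M-V/def2-TZVP//B3LYP-D3(BJ)/def2-SVP in the gas phase on the exo path, 12.4 kcal/mol, and that on the endo path, 12.3 kcal/mol, are about the same. The small gap between them can only come from the conformers computed.

One more look at the two barriers. The barrier in electronic energy above the reactant at its lowest located minimum at B3LYP-D3(BJ)/def2-SVP in the gas phase on the exo path, 22.5 kcal/mol, and that on the endo path, 22.1 kcal/mol, are about the same.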